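Which bonds change in this step, and what barrier goes with it?

Start from the drawing, `C[C:10]([CH3:3])=[CH:6][C-:8](C)[N+:9]#[C:4]c1cccc(Cl)c1>>C[C:10](=[CH2:3])/[CH:6]=[C:8](C)\[N:9]=[CH:4]\c1cccc(Cl)c1`, and from the groups at its reacting atoms.

As drawn, from left to right, this step is a [1,6] shift of hydrogen from a methyl group, cis to the dipole on the far carbon of the vinyl group, to the nitrile carbon of a C-vinyl nitrile ylide, giving a 2-azatriene.

On the left, C3 is a methyl carbon bonded to C10, and H3 is one of its three hydrogens. C10 carries a second methyl group and a double bond to C6. C6 bears one hydrogen and is bonded to C8. C8 carries the formal negative charge and a methyl group of its own, and its third neighbour, N9, carries the formal positive charge. N9 is triply bonded to C4. C4 has no hydrogen on the left: its only other neighbour is a phenyl ring with a chlorine meta to the point of attachment.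

In the step, H3 passes from C3 to C4: H3-C3 breaks and H3-C4 forms. C3-C10 rises to a double bond, and C3 ends as a methylene end with two hydrogens. C10-C6 drops to a single bond. C6-C8 rises to a double bond. The triple bond at N9 is drawn as a double bond on the right, where C4 bears the former H3, the chlorophenyl ring and N9. The drawn product carries no formal charge.

The zero of every barrier is the reactant at its lowest located minimum; the barriers told here are electronic energies, all at B3LYP-D3(BJ)/def2-SVP; every structure stays as optimised in the gas phase; a solvent model changes the energy alone.

The barrier of this step is 12.1 kcal/mol in a conductor-like polarizable continuum model of acetonitrile, 12.8 kcal/mol in the SMD (solvation model based on density) continuum model of acetonitrile, a shift of +0.7 kcal/mol with the change of model.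

Looking at all 166 counted steps of this class, the barrier shifts by a median of +0.6 kcal/mol, in eight of ten steps by +0.5 kcal/mol to +0.8 kcal/mol; this step, itself counted, lies within that span.

Turning to a further step of this class, the barrier in the SMD model of acetonitrile is estimated as the one in the conductor-like model of acetonitrile plus 0.6 kcal/mol, plus or minus 0.2 kcal/mol (so far does the span reach from its median); that margin is on the change of model alone.

Taking this step as the case, 12.1 kcal/mol plus 0.6 kcal/mol is 12.7 kcal/mol; in the SMD model of acetonitrile the calculation finds 12.8 kcal/mol, and that leaves 0.1 kcal/mol, inside the margin; with nothing added the gap would be 0.7 kcal/mol.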